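Both paths start from the same two molecules. I write them down: the aryl azide `Clc1cccc([N:8]=[N+:7]=[N-:3])c1` and the nitroalkene `O=[N+]([O-])[C:4]1=[CH:6]CCC1`. I read the azide chain. N8 carries the chlorophenyl ring, N7 stands in the middle, N3 is the terminal nitrogen. Now the partner. Its ring has five carbons. C4 carries the nitro group, C6 carries a hydrogen, and C4 and C6 share the double bond. Both paths do the same broad thing: the two ends of the nitrogen chain, N3 and N8, each bond to one end of that double bond. In both, C4-C6 and N7-N8 each drop to a single bond. Each product holds a new ring of five atoms, made of C4, C6, N3, N7 and N8.

Now the fork. There are two ways to pair the ends. I write the pairing with the nitro-bearing carbon at substituted nitrogen: `Clc1cccc([N:8]=[N+:7]=[N-:3])c1.O=[N+]([O-])[C:4]1=[CH:6]CCC1>>O=[N+]([O-])[C@@:4]12CCC[C@@H:6]1[N:3]=[N:7][N:8]2c1cccc(Cl)c1`. Here N8-C4 forms and N3-C6 forms, and the product is `O=[N+]([O-])[C@@]12CCC[C@@H]1N=NN2c1cccc(Cl)c1`. I write the other pairing, with the nitro-bearing carbon at terminal nitrogen: `Clc1cccc([N:8]=[N+:7]=[N-:3])c1.O=[N+]([O-])[C:4]1=[CH:6]CCC1>>O=[N+]([O-])[C@@:4]12CCC[C@@H:6]1[N:8](c1cccc(Cl)c1)[N:7]=[N:3]2`. Here N3-C4 forms and N8-C6 forms, and the product is `O=[N+]([O-])[C@@]12CCC[C@@H]1N(c1cccc(Cl)c1)N=N2`. Same atoms, crossed partners. I call these the substituted-nitrogen path and the terminal-nitrogen path.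

Three things are open. Which pairing has the smaller barrier, if either? How far have the new bonds come at each transition state? Are the two new bonds of one path even with each other?

I take the substituted-nitrogen path and go to its transition state. The reacting atoms form a ring of five atoms there. Which new bond is the shorter one? N8-C4 at the transition state of the nitro-bearing carbon at substituted nitrogen path, 2.19 Å, is longer than N3-C6, 2.03 Å. Next I want a measure of progress. By bond order is meant the Wiberg bond order in the IAO basis, at B3LYP-D3(BJ)/def2-SVP. With that measure I read the pair of new bonds. On average the two forming bonds stand at 35% of their change in bond order at the transition state of the nitro-bearing carbon at substituted nitrogen path.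

Now I leave that path and walk the terminal-nitrogen path to its transition state. Again I ask which new bond is the shorter. N3-C4 at the transition state of the nitro-bearing carbon at terminal nitrogen path, 2.19 Å, is longer than N8-C6, 2.12 Å. And the progress of the pair? On average the two forming bonds stand at 34% of their change in bond order at the transition state of the nitro-bearing carbon at terminal nitrogen path.

Both saddle points are in hand. Now the heights. Unless something else is named, an energy here is an electronic energy at ωB97M-V/def2-TZVP on geometries from B3LYP-D3(BJ)/def2-SVP in the gas phase and a barrier is counted from the separated molecules. I put the two barriers side by side. The barrier in electronic energy above the separated molecules at ωB97M-V/def2-TZVP//B3LYP-D3(BJ)/def2-SVP in the gas phase on the nitro-bearing carbon at substituted nitrogen path, 15.2 kcal/mol, and that on the nitro-bearing carbon at terminal nitrogen path, 15.4 kcal/mol, are about the same. How wide is the gap? The barrier in electronic energy above the separated molecules at ωB97M-V/def2-TZVP//B3LYP-D3(BJ)/def2-SVP in the gas phase of the nitro-bearing carbon at terminal nitrogen path and that of the nitro-bearing carbon at substituted nitrogen path lie 0.2 kcal/mol apart, which counts as about the same. Can I name one path here? The nitro-bearing carbon at substituted nitrogen path and the nitro-bearing carbon at terminal nitrogen path lie too close to name a winner. I commit to that and go on.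

Next I set the transition states against each other, one question at a time. Where do they stand on the path? The transition state is early in both paths. How even are the two new bonds within each? The synchronicity at the transition state of the nitro-bearing carbon at terminal nitrogen path, 0.94, is larger than that at the transition state of the nitro-bearing carbon at substituted nitrogen path, 0.81. For the terminal-nitrogen path I ask about its own pair once more. N8-C6 and N3-C4 are about equally far along at the transition state of the nitro-bearing carbon at terminal nitrogen path. Now the products. How do the two reaction energies stand? The reaction energy in electronic energy between the separate, relaxed molecules of the two sides at ωB97M-V/def2-TZVP//B3LYP-D3(BJ)/def2-SVP in the gas phase on the nitro-bearing carbon at substituted nitrogen path, -34.1 kcal/mol, and that on the nitro-bearing carbon at terminal nitrogen path, -33.6 kcal/mol, are about the same. One more comparison of the two barriers remains. The barrier in electronic energy above the separated molecules at B3LYP-D3(BJ)/def2-SVP in the gas phase on the nitro-bearing carbon at terminal nitrogen path, 9.7 kcal/mol, is higher than that on the nitro-bearing carbon at substituted nitrogen path, 8.6 kcal/mol.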